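The bonds to make in `[N-:7]=[N+:6]=[O:4].c1cncc([C:2]#[CH:1])c1>>c1cncc(-[c:2]2[o:4][n:6][n:7][cH:1]2)c1` are O4-C2 and N7-C1, and no bond is drawn as breaking. O4 is the oxygen end of the three-atom chain N7, N6, O4. C2 is the alkyne carbon that carries the pyridine ring, and C1 is the alkyne carbon that carries hydrogen. Both ends of the chain go onto the two alkyne carbons, so the atoms C2, O4, N6, N7 and C1 close into a new five-membered ring in the product, with the pyridine ring left on C2. As drawn, from left to right, this step is a 1,3-dipolar cycloaddition of nitrous oxide to an alkyne.

At the saddle point the reacting atoms form a ring of five atoms. That saddle point and the minima on both sides were optimised at B3LYP-D3(BJ)/def2-SVP, and every other level in this text is a single point on those same geometries. Before trusting one number for this step, a synthetic chemist has two things to ask. How high is the climb from the two starting molecules at each level? And how far does the number differ from one level to the next? Unless something else is named, an energy here is an electronic energy at B3LYP-D3(BJ)/def2-SVP in the gas phase and a barrier is counted from the separated molecules.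

Start with the differences between levels, and take the two levels that share one basis set as a pair. From B3LYP-D3(BJ)/def2-SVP to B3LYP/6-31G(d)//B3LYP-D3(BJ)/def2-SVP the barrier, counted from the separated molecules, rises by 2.0 kcal/mol; both barriers are in electronic energy in the gas phase. The other level of that pair comes next: from B3LYP-D3(BJ)/def2-SVP to M06-2X/6-31G(d)//B3LYP-D3(BJ)/def2-SVP the barrier, counted from the separated molecules, rises by 3.7 kcal/mol; both barriers are in electronic energy in the gas phase. With the basis set of the geometry's own level kept, from B3LYP-D3(BJ)/def2-SVP to PBE0-D3(BJ)/def2-SVP//B3LYP-D3(BJ)/def2-SVP the barrier, counted from the separated molecules, moves by 0.4 kcal/mol: the two values count as about the same; both barriers are in electronic energy in the gas phase. The last level brings a basis set of its own: from B3LYP-D3(BJ)/def2-SVP to ωB97X-D/def2-TZVP//B3LYP-D3(BJ)/def2-SVP the barrier, counted from the separated molecules, rises by 8.4 kcal/mol; both barriers are in electronic energy in the gas phase.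

What does that leave for the height of the barrier at each level? On this one saddle point, the barrier in electronic energy above the separated molecules in the gas phase, always with the saddle point and the minima on both sides as optimised at B3LYP-D3(BJ)/def2-SVP, comes to 23.1 kcal/mol at B3LYP-D3(BJ)/def2-SVP, 25.1 kcal/mol at B3LYP/6-31G(d), 26.8 kcal/mol at M06-2X/6-31G(d), 23.5 kcal/mol at PBE0-D3(BJ)/def2-SVP and 31.5 kcal/mol at ωB97X-D/def2-TZVP.

Now the reaction energies, a matter of the two ends of the path alone. The step to the ring product `c1cncc(-c2cnno2)c1` comes with a reaction energy of -45.4 kcal/mol at B3LYP-D3(BJ)/def2-SVP in the gas phase, in electronic energy, between the separate, relaxed molecules of the two sides. The same two sides show a reaction energy of -45.9 kcal/mol at B3LYP/6-31G(d)//B3LYP-D3(BJ)/def2-SVP in the gas phase, in electronic energy, between the separate, relaxed molecules of the two sides. Next comes a reaction energy of -51.7 kcal/mol at M06-2X/6-31G(d)//B3LYP-D3(BJ)/def2-SVP in the gas phase, in electronic energy, between the separate, relaxed molecules of the two sides. The pair of sides also carries a reaction energy of -51.2 kcal/mol at PBE0-D3(BJ)/def2-SVP//B3LYP-D3(BJ)/def2-SVP in the gas phase, in electronic energy, between the separate, relaxed molecules of the two sides. The remaining single point gives a reaction energy of -43.1 kcal/mol at ωB97X-D/def2-TZVP//B3LYP-D3(BJ)/def2-SVP in the gas phase, in electronic energy, between the separate, relaxed molecules of the two sides.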